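Let us put the step on the board and read it slowly: `CO[C:5](=[O:9])[N-:2][N+:6]#[C:3]c1ccccn1>>CO[c:5]1[o:9][c:3](-c2ccccn2)[n:6][n:2]1`. C5 is a carbonyl carbon: it carries the methoxy group, a double bond to O9 and a single bond to N2. N2 bears the formal negative charge. Its neighbour N6 bears the formal positive charge and is joined by a triple bond to C3. C3 in turn carries the pyridine ring, attached through the ring carbon next to the ring nitrogen. On the right-hand side, C3-O9 forms, C3-N6 drops from a triple to a double bond, C5-O9 drops to a single bond, and N2-C5 gains double-bond character. The new ring in `COc1nnc(-c2ccccn2)o1` has five atoms, and the pyridine ring stands on it as a substituent.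

As drawn, from left to right, this step is a ring closure of an N-acyl nitrile imine to a 1,3,4-oxadiazole. The ring closes through the carbonyl oxygen of the alkoxycarbonyl group on nitrogen, not through that group's alkoxy oxygen.

So much for the drawing. What we lack is a height. How high is the saddle point between these two minima, and what exactly do we mean when we say "the barrier"? One saddle point carries several correct numbers, each tied to the kind of energy we quote.

The level is ωB97M-V/def2-TZVP//B3LYP-D3(BJ)/def2-SVP in the gas phase, the energies are given in electronic energy and a barrier is counted from the reactant at its lowest located minimum, unless something else is named. On that footing the calculation gives a 9.8 kcal/mol barrier in electronic energy above the reactant at its lowest located minimum at ωB97M-V/def2-TZVP//B3LYP-D3(BJ)/def2-SVP in the gas phase.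

Now we walk through the kinds of energy one at a time, staying at this one saddle point. Where does the zero-point term put it? We arrive at a 9.5 kcal/mol barrier in electronic energy with zero-point energy above the reactant at its lowest located minimum at ωB97M-V/def2-TZVP//B3LYP-D3(BJ)/def2-SVP in the gas phase.

The enthalpy of activation is the heat it takes, at constant pressure, to bring the reactant to the saddle point, with the thermal motion of the nuclei counted in. For this step we write down an 8.8 kcal/mol barrier in enthalpy above the reactant at its lowest located minimum at ωB97M-V/def2-TZVP//B3LYP-D3(BJ)/def2-SVP in the gas phase.

And in free energy, with every mode treated as harmonic? Here the saddle point carries a 10.9 kcal/mol barrier in free energy (harmonic, 1 atm) above the reactant at its lowest located minimum at ωB97M-V/def2-TZVP//B3LYP-D3(BJ)/def2-SVP in the gas phase.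

The low modes deserve a line of their own on the board. With their treatment after Grimme, the step shows a 10.4 kcal/mol barrier in free energy (low modes after Grimme, 1 atm) above the reactant at its lowest located minimum at ωB97M-V/def2-TZVP//B3LYP-D3(BJ)/def2-SVP in the gas phase. Going from electronic energy to free energy (low modes after Grimme, 1 atm) at B3LYP-D3(BJ)/def2-SVP in the gas phase moves the barrier, counted from the reactant at its lowest located minimum, by 0.6 kcal/mol: the two values count as about the same.

One item remains, the standard state. Taken to the other standard state, the harmonic treatment has a 10.9 kcal/mol barrier in free energy (harmonic, 1 M) above the reactant at its lowest located minimum at ωB97M-V/def2-TZVP//B3LYP-D3(BJ)/def2-SVP in the gas phase. The treatment after Grimme has a 10.4 kcal/mol barrier in free energy (low modes after Grimme, 1 M) above the reactant at its lowest located minimum at ωB97M-V/def2-TZVP//B3LYP-D3(BJ)/def2-SVP in the gas phase.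

Where does the step lead once it is past the saddle point? The step has a reaction energy of -31.2 kcal/mol in electronic energy between the minima at the two ends of the path at ωB97M-V/def2-TZVP//B3LYP-D3(BJ)/def2-SVP in the gas phase. It also shows a reaction energy of -22.1 kcal/mol in electronic energy between the minima at the two ends of the path at B3LYP-D3(BJ)/def2-SVP in the gas phase.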